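`COC(=O)[C:4]1=[CH:2][C@H:8]2C[C@@H](c3cccs3)[C@@H:5]1[O:9][C:7]2=O`

The ester group sits on C4, a reacting carbon of the ring. A thienyl group sits on the ring carbon next to C5, and a bridge of O9 and the carbonyl carbon C7 spans C5 and C8. Drawn from left to right, the reaction is `COC(=O)[C:4]1=[CH:2][C@H:8]2C[C@@H](c3cccs3)[C@@H:5]1[O:9][C:7]2=O>>COC(=O)[C:4]1=[CH:5][C@H](c2cccs2)C[CH:8]=[CH:2]1.O=[C:7]=[O:9]`.

As drawn, from left to right, this step is a retro-Diels-Alder loss of carbon dioxide from the bicyclic adduct of a 2-pyrone and an alkene.

Which bonds change? C8-C7 and C5-O9 break, and the bridge leaves as carbon dioxide, in which O9-C7 rises to a double bond. In the ring, C8-C2 and C4-C5 each rise to a double bond, while C2-C4 drops to a single bond.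

What might the structures promise before any energy is known? The forecaster pictured a barrier set mainly by the stabilisation of the forming diene and the departing carbon dioxide at the transition state. The ester group on C4 should ease the climb by conjugation with the forming diene. The thienyl group should act only weakly from one carbon away. The forecaster reasoned that the stability of carbon dioxide and the conjugation of the new diene with the ester should make the reaction clearly downhill.

How high is the climb? For what comes next, barriers are counted from the reactant at its lowest located minimum; unless something else is named they are given in electronic energy, in the gas phase, at ωB97M-V/def2-TZVP//B3LYP-D3(BJ)/def2-SVP. The calculation arrives at a barrier in electronic energy above the reactant at its lowest located minimum at ωB97M-V/def2-TZVP//B3LYP-D3(BJ)/def2-SVP in the gas phase that comes to 39.4 kcal/mol.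

The blind forecast of 32.0 kcal/mol for the barrier in electronic energy above the reactant at its lowest located minimum at ωB97M-V/def2-TZVP//B3LYP-D3(BJ)/def2-SVP in the gas phase lies 7.4 kcal/mol under the calculated value.

From which point is that counted? The minimum at the reactant end of the path offers a starting point of its own, and from there the saddle point stands at a barrier in electronic energy above the minimum at the reactant end of the path at ωB97M-V/def2-TZVP//B3LYP-D3(BJ)/def2-SVP in the gas phase that comes to 39.4 kcal/mol.

What does the choice of method do to the number? On the geometries optimised at B3LYP-D3(BJ)/def2-SVP, the saddle point's and those of the minima on both sides, the barrier in electronic energy above the reactant at its lowest located minimum in the gas phase comes to 33.1 kcal/mol at B3LYP-D3(BJ)/def2-SVP, 38.4 kcal/mol at PBE0-D3(BJ)/def2-SVP, 40.1 kcal/mol at ωB97X-D/def2-SVP, 37.3 kcal/mol at ωB97X-D/def2-TZVP and 39.4 kcal/mol at ωB97M-V/def2-TZVP. Taking the shifts in turn, in electronic energy in the gas phase, the change from B3LYP-D3(BJ)/def2-SVP to PBE0-D3(BJ)/def2-SVP//B3LYP-D3(BJ)/def2-SVP raises the barrier, counted from the reactant at its lowest located minimum, by 5.3 kcal/mol. Next, in electronic energy in the gas phase, the change from B3LYP-D3(BJ)/def2-SVP to ωB97X-D/def2-SVP//B3LYP-D3(BJ)/def2-SVP raises the barrier, counted from the reactant at its lowest located minimum, by 7.0 kcal/mol. Then, in electronic energy in the gas phase, the change from B3LYP-D3(BJ)/def2-SVP to ωB97X-D/def2-TZVP//B3LYP-D3(BJ)/def2-SVP raises the barrier, counted from the reactant at its lowest located minimum, by 4.2 kcal/mol.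

And the surrounding medium? For acetonitrile, going from the gas phase to a conductor-like polarizable continuum model of acetonitrile at B3LYP-D3(BJ)/def2-SVP, in electronic energy, moves the barrier, counted from the reactant at its lowest located minimum, by 0.6 kcal/mol, which counts as about the same. The second acetonitrile model tells its own story: going from the gas phase to the SMD (solvation model based on density) continuum model of acetonitrile at B3LYP-D3(BJ)/def2-SVP, in electronic energy, moves the barrier, counted from the reactant at its lowest located minimum, by 0.3 kcal/mol, which counts as about the same. For toluene, going from the gas phase to a conductor-like polarizable continuum model of toluene at B3LYP-D3(BJ)/def2-SVP, in electronic energy, moves the barrier, counted from the reactant at its lowest located minimum, by 0.3 kcal/mol, which counts as about the same. The last model completes the set: going from the gas phase to the SMD (solvation model based on density) continuum model of toluene at B3LYP-D3(BJ)/def2-SVP, in electronic energy, moves the barrier, counted from the reactant at its lowest located minimum, by 0.1 kcal/mol, which counts as about the same.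

Where does the step lead? The path ends with a reaction energy in electronic energy between the minima at the two ends of the path at ωB97M-V/def2-TZVP//B3LYP-D3(BJ)/def2-SVP in the gas phase that comes to -3.6 kcal/mol. The geometry's method has a reaction energy in electronic energy between the minima at the two ends of the path at B3LYP-D3(BJ)/def2-SVP in the gas phase that comes to -6.0 kcal/mol. The separated products show a reaction energy in electronic energy between the separate, relaxed molecules of the two sides at ωB97M-V/def2-TZVP//B3LYP-D3(BJ)/def2-SVP in the gas phase that comes to -0.3 kcal/mol.

The blind forecast of -15.0 kcal/mol for the reaction energy in electronic energy between the separate, relaxed molecules of the two sides at ωB97M-V/def2-TZVP//B3LYP-D3(BJ)/def2-SVP in the gas phase lies 14.7 kcal/mol under the calculated value.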